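Student: What can be said about the barrier of this rearrangement before anything is computed for the molecule itself?

Tutor: Begin with what the drawings tell you. The reactant is `N/[N:9]=[CH:3]/[C@H:7](N)[OH:2]`, an open chain. N9 is doubly bonded to C3, C3 is singly bonded to C7, and C7 carries the oxygen O2 of a hydroxyl group together with an amino group. The product is `N[N:9]1[C@@H:3]([OH:2])[C@H:7]1N`. In it N9, C3 and C7 make a ring of three atoms, and O2 now stands on C3. Reading one drawing against the other, C7-N9 forms and C3-O2 forms, while C7-O2 breaks, and C3-N9 drops to a single bond. The oxygen moves from one carbon to its neighbour while the nitrogen closes onto the carbon that the oxygen leaves. At the saddle point the reacting atoms N9, C3, C7 and O2 form a ring of four atoms.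

With the bond changes in hand, you can look for other reactions with the same changes. By what are they grouped, and over how many are they counted?

The members of the class share this much: C7-N9 and C3-O2 form, C7-O2 breaks, and C3-N9 changes its bond order, from one reactant molecule, in the RGD1 data set, computed anew at B3LYP-D3(BJ)/def2-SVP. Nothing else is shared by rule. The numbers of the class are counted over 47 of the reactions of this class from the RGD1 data set that we have computed anew, each with a path of our own that joins its two ends.

Before an energy is named, a convention is needed: what follows is electronic energy at ωB97M-V/def2-TZVP on geometries from B3LYP-D3(BJ)/def2-SVP in the gas phase wherever nothing else is named, with each barrier counted from the minimum at the reactant end of the path. The anchor is then a median barrier of the class of 63.2 kcal/mol in electronic energy above the minimum at the reactant end of the path. How wide is the spread toward the top? The upper end is marked by a 90th-percentile barrier of the class of 82.3 kcal/mol.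

What does the card say for our molecule in particular? Here the class card's estimate of 64.5 kcal/mol for the barrier in electronic energy above the minimum at the reactant end of the path at ωB97M-V/def2-TZVP//B3LYP-D3(BJ)/def2-SVP in the gas phase, made without this reaction, came out 7.3 kcal/mol too high. How good is this way of estimating over the set? Its record is a mean absolute error of 12.3 kcal/mol for the card's own estimate of the barrier in electronic energy (the median of the other members), each member left out in turn, and for 2% of the members the left-out estimate lies within two kcal/mol of the calculated barrier.

Now to the molecule's own energies. The path through the saddle point has a 57.2 kcal/mol barrier in electronic energy above the minimum at the reactant end of the path at ωB97M-V/def2-TZVP//B3LYP-D3(BJ)/def2-SVP in the gas phase. Where does the ring product stand against the open chain? Between the two lies a reaction energy of 18.7 kcal/mol in electronic energy between the minima at the two ends of the path at ωB97M-V/def2-TZVP//B3LYP-D3(BJ)/def2-SVP in the gas phase.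

The same method can be tried on the geometry of the saddle point. For the ring-closing bond the set has a median C7-N9 length of 2.21 Å at the transition states of the class, and for the departing oxygen a median C7-O2 length of 2.18 Å. For the new bond to oxygen the short end of the spread is a 10th-percentile C3-O2 length of 1.59 Å. How do the card's lengths for our case stand against the optimised saddle point? For the bond from nitrogen to carbon, the class card's estimate of 2.18 Å for C7-N9 at the transition state, made without this reaction, came out 0.11 Å too short. For the oxygen's new bond, the class card's estimate of 1.72 Å for C3-O2 at the transition state, made without this reaction, came out 0.06 Å too long. For the oxygen's old bond, the class card's estimate of 2.17 Å for C7-O2 at the transition state, made without this reaction, came out 0.08 Å too short. The optimised saddle point itself has lengths of 2.29 Å for C7-N9 and 1.66 Å for C3-O2 and 2.25 Å for C7-O2 at the transition state.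

Which of the three bonds has changed furthest there? One definition is needed for that: by bond order is meant the Wiberg bond order in the IAO basis, at B3LYP-D3(BJ)/def2-SVP. On that scale at the transition state, C7-O2 is further along than C3-O2, and at the transition state, C3-O2 is further along than C7-N9.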